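At the reactant end of the path there are two molecules, an azide and an alkene, each with all its bonds as drawn on the left-hand side of the reaction `C[Si](C)(C)C[N:6]=[N+:3]=[N-:4].C/[CH:8]=[CH:1]\C=O>>C[Si](C)(C)C[N:6]1[N:3]=[N:4][C@H:1](C=O)[C@@H:8]1C`. As drawn, from left to right, this step is a 1,3-dipolar cycloaddition of an azide to an alkene. In `C[Si](C)(C)C[N:6]=[N+:3]=[N-:4]` a chain of three nitrogen atoms runs from N6 through N3 to N4: N6 carries a methylene group that bears the trimethylsilyl group, N3 is the central atom with the formal positive charge, and N4 is the terminal atom with the formal negative charge. In `C/[CH:8]=[CH:1]\C=O` the double bond C8-C1 links C8, which carries a methyl group, to C1, which carries the aldehyde group. On the right-hand side, `C[Si](C)(C)C[N:6]1[N:3]=[N:4][C@H:1](C=O)[C@@H:8]1C` has N6 bonded to C8 and N4 bonded to C1. The two bonds that form are therefore N6-C8 and N4-C1, and a ring closes through N6, N3, N4, C1 and C8. As drawn, N6-N3 drops to a single bond. As drawn, C8-C1 drops to a single bond as well. N3-N4 is drawn as a double bond on both sides of the reaction.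

For the energies along the path, unless something else is named, an energy here is an electronic energy at B3LYP-D3(BJ)/def2-SVP in the gas phase and a barrier is counted from the complex of the two partners. For the bonds that change, the bond orders are of Wiberg's kind, in the IAO basis. The two distances to read are N6-C8 and N4-C1. In the calculation, 2% into the stretch of the path in which the bonds change, the electronic energy at B3LYP-D3(BJ)/def2-SVP in the gas phase stands at 7.4 kcal/mol above the complex of the two partners; N6-C8 is 2.51 Å long (bond order 0.07), N4-C1 is 2.76 Å long (0.03).

Where does the transition state lie? The transition state lies at 49% of the stretch of the path in which the bonds change. How high is that transition state? The calculation gives a barrier of 17.4 kcal/mol in electronic energy above the complex of the two partners at B3LYP-D3(BJ)/def2-SVP in the gas phase. Beside it stands a barrier of 21.2 kcal/mol in electronic energy above the complex of the two partners at ωB97M-V/def2-TZVP//B3LYP-D3(BJ)/def2-SVP in the gas phase. How far have N6-C8 and N4-C1 come on their way at this saddle point? Early or late is judged here by the bond orders: on average the two forming bonds have come 38% of their way at the transition state (early under 40%, late over 60%), which makes it early; the place on the way, in per cent of the stretch, is a second measure. The optimised structure of the transition state has the reacting atoms in a ring of five atoms and is s-cis: the oxygen of the non-reacting carbonyl group on C1 stands on the same side of its bond to C1 as the double bond C8-C1. The path has a single stage.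

Beyond the saddle point, N6-C8 and N4-C1 remain the bonds to read. On the computed path, 74% into the stretch of the path in which the bonds change, the electronic energy at B3LYP-D3(BJ)/def2-SVP in the gas phase stands at 7.8 kcal/mol above the complex of the two partners; N6-C8 is 1.70 Å long (bond order 0.76), N4-C1 is 1.97 Å long (0.62). From the point at 74% of that stretch the energy has 23.3 kcal/mol yet to fall to the minimum at the product end of the path. The step as a whole comes with a reaction energy that comes to -15.5 kcal/mol in electronic energy between the minima at the two ends of the path at B3LYP-D3(BJ)/def2-SVP in the gas phase.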